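In `C[C:5]#[N+:2][N-:9][C:4](C(F)F)=[CH2:6]>>C[C:5]1=[N:2][N:9]=[C:4](C(F)F)[CH2:6]1` the one bond to be made is C5-C6, and the bonds to be cut back are C5-N2 and C4-C6. As drawn, from left to right, this step is a 1,5-electrocyclisation of an N-vinyl nitrile imine.

The reactant `[CH2:6]=[C:4]([N-:9][N+:2]#[C:5]C)C(F)F` is an open chain, and its backbone runs from C5 through N2 and N9 to C4 and ends at C6. C5 carries a methyl group and is joined to N2 by a triple bond. N2 bears a formal positive charge and N9 a formal negative charge, and a single bond joins these two nitrogens. N9 is bonded to C4, which bears a difluoromethyl group and is joined to C6 by a double bond. C6 is a methylene end with two hydrogens. C5 and C6 are the two ends of this five-atom chain, and they are not bonded to each other in the reactant.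

C5-C6 is the new bond, and it joins those two ends. C5-N2 drops to a double bond, N9-C4 rises to a double bond, and C4-C6 drops to a single bond. N9-N2 is drawn as a single bond on both sides of the arrow.

The product `C[C:5]1=[N:2][N:9]=[C:4](C(F)F)[CH2:6]1` is a five-membered ring of three carbons and two nitrogens, and it carries neither of the two formal charges. C6 is now a ring methylene between C4 and C5, still with its two hydrogens. C5 keeps its methyl group, and C4 keeps its difluoromethyl group.

Counted from the reactant at its lowest located minimum: electronic energies, gas phase, geometries from B3LYP-D3(BJ)/def2-SVP throughout. Between B3LYP-D3(BJ)/def2-SVP and ωB97M-V/def2-TZVP this step's barrier moves by -3.1 kcal/mol: from 18.6 kcal/mol to 15.5 kcal/mol. The class's own record, 99 steps computed alike: a median move of -3.3 kcal/mol, eight of ten from -4.6 kcal/mol to -2.9 kcal/mol: this step lies inside that span. What to allow for on a next step of this class computed alike: 1.3 kcal/mol around the barrier at B3LYP-D3(BJ)/def2-SVP with the class's median added, as in eight of ten or more of these steps. On this step itself 18.6 kcal/mol with the median added gives 15.3 kcal/mol, 0.2 kcal/mol from the 15.5 kcal/mol at ωB97M-V/def2-TZVP: within that allowance; with nothing added the two barriers lie 3.1 kcal/mol apart; this step is itself among the 99 steps counted.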